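What does this step do to its bonds, and what barrier belongs to it in two kinds of calculation?

Start with the drawing of the step: `C[CH2:9][O:7][CH:1](C)[OH:2]>>C[CH:1]=[O:7].C[CH2:9][OH:2]`. By its class are meant the steps of two public data sets, computed anew, that share its pattern of bonds formed, broken and changed in order between the same elements. The reactant `C[CH2:9][O:7][CH:1](C)[OH:2]` is a hemiacetal. Its carbon C1 carries a methyl group and one hydrogen, and beside them two oxygens: O2, a hydroxyl oxygen, and O7, which links C1 to an ethyl group. C9 is the methylene carbon of that ethyl group. It bears two hydrogens and a methyl group, and its one bond to oxygen runs to O7. So O7 bridges C1 and C9 and bears no hydrogen, while O2 bears the hydroxyl hydrogen. No atom carries a formal charge, and no ring is drawn on either side of the arrow.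

Now read across the arrow. The right side holds two molecules, acetaldehyde `C[CH:1]=[O:7]` and ethanol `C[CH2:9][OH:2]`. Oxygen O7 stays with C1, and the ethyl group ends up on O2. Four bonds are involved. C9-O7 breaks, which takes the ethyl group off the bridging oxygen. C1-O2 breaks, which takes the hydroxyl oxygen off C1. C9-O2 forms, and this new bond makes ethanol, with O2 still bearing its hydrogen. C1-O7 rises to a double bond, and this is the carbonyl group of acetaldehyde, with C1 still bearing its methyl group and its hydrogen. No hydrogen changes its atom anywhere in the step. At the saddle point, the reacting atoms C1, O2, C9 and O7 form a ring of four atoms.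

Gas phase, electronic energies, barriers from the minimum at the reactant end of the path; the geometries come from B3LYP-D3(BJ)/def2-SVP. Between B3LYP/def2-SVP and B3LYP-D3(BJ)/def2-SVP this step's barrier moves by -0.5 kcal/mol: from 77.7 kcal/mol to 77.2 kcal/mol. The class's own record, 112 steps computed alike: a median move of -0.7 kcal/mol, eight of ten from -1.5 kcal/mol to -0.1 kcal/mol: this step lies inside that span. For a next step of this class computed alike: add the class's median to the barrier at B3LYP/def2-SVP and allow for 0.8 kcal/mol: in eight of ten or more of these steps the sum lay that near the barrier at B3LYP-D3(BJ)/def2-SVP. This step's own sum, 77.0 kcal/mol, misses its barrier at B3LYP-D3(BJ)/def2-SVP by 0.2 kcal/mol: within the allowance; taken as it is, the barrier at B3LYP/def2-SVP misses that at B3LYP-D3(BJ)/def2-SVP by 0.5 kcal/mol; this step is one of the 112 steps counted.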